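`C[Si](C)(C)[C:2]1=[CH:8][C:1](=O)[C:9]1(C)C`

C1-C9 is the one bond that has to break in `C[Si](C)(C)[C:2]1=[CH:8][C:1](=O)[C:9]1(C)C>>C[Si](C)(C)[C:2](=[C:9](C)C)[CH:8]=[C:1]=O`, and no bond has to be made between atoms that stand apart on the left. The step drawn here, read from left to right, is an electrocyclic ring opening of a cyclobutenone to a vinylketene. The molecule on the left is a four-membered ring of carbon atoms holding a ketone and a carbon-carbon double bond. The molecule on the right is an open chain with a ketene at one end, joined to an alkene. In the ring, C1 is the ketone carbon, C8-C2 is the double bond, and C9 is the carbon that closes the ring between C1 and C2. C2-C9 is a single bond on the left and rises to a double bond on the right, which makes it the alkene of the product. C8-C2 drops to a single bond. C1-C8 rises to a double bond, and C1 then carries two double bonds, one to C8 and one to its oxygen. C9 bears two methyl groups, C2 bears the trimethylsilyl group, and C8 bears one hydrogen. In this class one molecule becomes another; energies, geometries and harmonic frequencies alike come from B3LYP-D3(BJ)/def2-SVP, gas phase; the two reaction energies told here are taken between the reactant and the product, each at its lowest located minimum, as the product side's energy less the reactant side's. In electronic energy the reaction energy is 0.9 kcal/mol, with zero-point energy 0.1 kcal/mol: this step's correction comes to -0.8 kcal/mol. Zero-point energy is what vibrations hold even at absolute zero; no molecule is gained or lost here, so the correction reflects stiffer or softer vibrations, not more or fewer of them. Whatever the class, over 14,077 computed steps in which one molecule becomes another, the largest with 26 non-hydrogen atoms, the correction has a median of 0.0 kcal/mol, and four in five lie between -0.9 kcal/mol and +1.8 kcal/mol; so a step of no known class is estimated by its electronic reaction energy unchanged, with 1.8 kcal/mol as the margin. In this one class 919 steps are counted: median correction -1.0 kcal/mol, four fifths of them between -1.3 kcal/mol and -0.6 kcal/mol; this step lies inside that range. The finer rule puts the reaction energy with zero-point energy of a further step of the class at its electronic reaction energy less 1.0 kcal/mol, margin 0.4 kcal/mol, that range's farthest reach from its median; the margins told here describe the correction's spread, not the reaction energy's accuracy. Here the rule by the count of molecules leaves 0.9 kcal/mol as it stands, and the calculation gives 0.1 kcal/mol: a gap of 0.8 kcal/mol, inside that rule's margin of 1.8 kcal/mol. With the class's median instead, 0.9 kcal/mol less 1.0 kcal/mol makes -0.1 kcal/mol, 0.2 kcal/mol away from the computed 0.1 kcal/mol, inside the class's margin of 0.4 kcal/mol; here the class's rule comes nearer.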